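From `C[C:9]([CH:4]=[CH2:1])=[CH2:7].C1CC[C:3](=[S:6])C1>>C[C:9]1=[CH:4][CH2:1][S:6][C:3]2(CCCC2)[CH2:7]1`, the bonds to make are C7-C3 and C1-S6. Nothing is drawn as breaking outright, but the drawn bonds shift in the same step: C3-S6 drops to a single bond, C7-C9 drops to a single bond, C4-C1 drops to a single bond, and C9-C4 rises to a double bond. C1 and C7 are the two ends of the diene `C=CC(=C)C`, and C3 and S6 are the two atoms of the double bond in `S=C1CCCC1`. The product `CC1=CCSC2(CCCC2)C1` carries a six-membered ring that holds the sulfur.

One change to track: the group on C9. The methyl member starts from `[CH2:1]=[CH:4][C:9](=[CH2:7])C`, the formyl member starts from `[CH2:1]=[CH:4][C:9](=[CH2:7])C=O`, and the partner stays the same in both. C9 gains no new bond itself. It sits next to C7, an atom that gains one, and next to C4.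

Open points for later: What does the swap do to the barrier? Do the two new bonds keep pace with each other in each member? What charge sits on C7 and on S6 at the transition state, and where does each reaction end?

For bookkeeping, what follows is electronic energy at ωB97M-V/def2-TZVP on geometries from B3LYP-D3(BJ)/def2-SVP in the gas phase, with each barrier counted from the separated molecules, wherever nothing else is named. Barrier now. In the calculation, from the formyl member to the methyl member the barrier in electronic energy above the separated molecules at ωB97M-V/def2-TZVP//B3LYP-D3(BJ)/def2-SVP in the gas phase goes up by 2.4 kcal/mol, from 14.0 kcal/mol to 16.4 kcal/mol.

Next, the saddle point of each member. The bond orders are of Wiberg's kind, in the IAO basis and the charges are IAO charges, at B3LYP-D3(BJ)/def2-SVP. The transition state is early in both members. The group stands next to C7. The bond to ask about next is C7-C3, set against C1-S6. How far has each come in each member? At the transition state of the formyl member, C7-C3 and C1-S6 are about equally far along, and at the transition state of the methyl member, C7-C3 and C1-S6 are about equally far along. Set side by side, the two members are about the same in the mean share of their change in bond order that the two forming bonds have made, the charge on C1, the charge on C3 and the synchronicity, all at the transition state.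

Charge on C7, then, the atom beside the group? The charge on C7 at the transition state of the methyl member, -0.27 e, is more negative than that at the transition state of the formyl member, -0.23 e. And S6, on the other new bond? The charge on S6 at the transition state of the formyl member, -0.06 e, is more positive than that at the transition state of the methyl member, -0.11 e.

Where does the step end? As computed, the reaction energy in electronic energy between the separate, relaxed molecules of the two sides at ωB97M-V/def2-TZVP//B3LYP-D3(BJ)/def2-SVP in the gas phase for the methyl member, -39.3 kcal/mol, is higher than that for the formyl member, -43.6 kcal/mol. The calculation also has that the barrier in electronic energy above the separated molecules at B3LYP-D3(BJ)/def2-SVP in the gas phase for the methyl member, 9.9 kcal/mol, is higher than that for the formyl member, 7.2 kcal/mol.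

Does the charge on S6 at the transition state go along with the barrier here?

In this pair the lower barrier in electronic energy above the separated molecules at ωB97M-V/def2-TZVP//B3LYP-D3(BJ)/def2-SVP in the gas phase goes with the less negative charge on S6 at the transition state.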